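Which groups sit on or next to the reacting atoms of `C/[N:2]=[N+:8](\C)[N-:5]C(=O)C(F)(F)F.CO[C:6](C)=[CH2:1]>>CO[C@@:6]1(C)[N:2](C)[N:8](C)[N:5](C(=O)C(F)(F)F)[CH2:1]1`?

The step drawn here, read from left to right, is a 1,3-dipolar cycloaddition of an azimine to an alkene.

What does the azimine bring? In `C/[N:2]=[N+:8](\C)[N-:5]C(=O)C(F)(F)F` three nitrogens form a chain. N2, at one end, carries a methyl group and is drawn with a double bond to the middle atom N8, which carries a second methyl group and a formal positive charge. N5, at the other end, carries the formal negative charge and a trifluoroacetyl group, whose carbonyl carbon is bonded directly to N5 and to a trifluoromethyl group.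

What does the alkene bring? In `CO[C:6](C)=[CH2:1]` the double bond joins C6 to C1. C6 carries a methoxy group and a methyl group, and C1 is a methylene end with two hydrogens.

Which bonds change as drawn? Two bonds form: N2-C6 forms, and N5-C1 forms. N2-N8 drops to a single bond, and C6-C1 drops to a single bond.

What stands on the right of the arrow? The product `CO[C@@:6]1(C)[N:2](C)[N:8](C)[N:5](C(=O)C(F)(F)F)[CH2:1]1` has a ring of five atoms, in which three adjacent nitrogens are closed by two adjacent carbons. No atom in it bears a formal charge, and C6 is drawn as a stereocentre.

All barriers rest on electronic energies from B3LYP-D3(BJ)/def2-SVP; barriers are heights above the separated molecules; the geometries are those optimised in the gas phase, and a solvent model enters by single-point energies on them.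

In a conductor-like polarizable continuum model of acetonitrile this step's barrier is 13.8 kcal/mol; in the SMD (solvation model based on density) continuum model of acetonitrile it is 12.9 kcal/mol: the change of model shifts the barrier by -0.9 kcal/mol.

Among the steps counted for the class, 224 in all, the shifts centre on a median of -0.7 kcal/mol, with eight of ten inside -1.2 kcal/mol to -0.3 kcal/mol; this step belongs to those counted and lies within that span.

Should a further step of the class come up, take 0.7 kcal/mol off the value in the conductor-like model of acetonitrile, and the result estimates that step's barrier in the SMD model of acetonitrile; that estimate has a margin of 0.5 kcal/mol, the farthest that the span runs from its median; such a margin leaves each model's own error aside; at 0.5 kcal/mol the margin is over half of the median's 0.7 kcal/mol: the rule says which way the barrier shifts rather than how far.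

Taking this step as the case, 13.8 kcal/mol less 0.7 kcal/mol is 13.1 kcal/mol, and the calculation in the SMD model of acetonitrile has 12.9 kcal/mol, and that leaves 0.2 kcal/mol, inside the margin; had nothing been taken off, 0.9 kcal/mol would lie between the two. On the same geometries the more reliable ωB97M-V/def2-TZVP puts this step's gas-phase barrier 8.8 kcal/mol higher than B3LYP-D3(BJ)/def2-SVP does.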